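`[Rh+2:4]<-1<-2<-3<-4(<-[c-]5([c]4([c]1(C)[c]2([c]53C)C)C)C)(<-[n:1]1c(-c2ccc(cc2)C)cc(-c2oc(cc2)Cl)cc1-c1[cH:5]scc1)[O:6]C(C)=[O:3]`

Our organic partner is a pyridine sitting on Rh4 through N1, and it carries three rings: a methylphenyl on one carbon beside N1, a chlorofuran on the carbon opposite N1, and a thiophene on the other carbon beside N1. Here is the step to look at: `[Rh+2:4]<-1<-2<-3<-4(<-[c-]5([c]4([c]1(C)[c]2([c]53C)C)C)C)(<-[n:1]1c(-c2ccc(cc2)C)cc(-c2oc(cc2)Cl)cc1-c1[cH:5]scc1)[O:6]C(C)=[O:3]>>[Rh+2:4]1<-2<-3<-4<-5(<-[c-]6([c]5([c]4([c]3([c]62C)C)C)C)C)(<-[O:6]=C([OH:3])C)<-[n:1]2c(-c3ccs[c:5]31)cc(cc2-c1ccc(C)cc1)-c1oc(cc1)Cl`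

In kind, the step is a metalation of an aromatic carbon by rhodium, with the proton passed to a bound carboxylate. Start with the thiophene, which joins the pyridine through the ring carbon one position away from C5. C5 itself sits between that carbon and the sulfur, and it carries H5. In the starting complex Rh4 holds pentamethylcyclopentadienyl and acetate. Both energies and geometries were computed with OrbMol v2 (a neural network potential). Of the two acetate oxygens, O6 sits on the metal and O3 points away as the free arm.

By the drawing, Rh4-C5 and H5-O3 form, and C5-H5 breaks. Follow the atoms around and you get a new five-membered ring made of Rh4, N1, a pyridine carbon, a thiophene carbon and C5. O6 stays on the metal throughout, and at the finish it belongs to a carboxylic acid with the former H5 on O3.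

The drawing leaves several things open. How far is C5 from the metal before anything happens? How far along is the hydrogen transfer at the top? How does the new ring hold its shape at the metal? How tall is the climb, and where does the path end?

At the start C5 touches Rh4, a contact that is not drawn. At the outset Rh4-C5 is 2.55 Å, at the top 2.23 Å, at the finish 2.02 Å. At the outset C5-H5 is 1.09 Å, at the top 1.29 Å. H5-O3 runs from 1.32 Å at the top to 0.98 Å at the finish. The angle C5-H5-O3 measures 174° at the top. Around the metal, at the top the angle N1-Rh4-C5 is 77°, at the finish 78°. At the top the angle O6-Rh4-C5 comes to 94°. At the outset Rh4-O6 is 2.07 Å, at the top 2.11 Å, at the finish 2.19 Å.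

Now for the energies. OrbMol v2 imitates ωB97M-V/def2-TZVPD, and a small network trained at that level on similar steps corrected the electronic energies. Zero-point energy is missing from the electronic energies, while a hydrogen moves in this step. Counting starts at the starting form, with gas-phase electronic energy. The path crosses a saddle point 5.3 kcal/mol above the start. The barrier is that of a single starting conformer. The barrier starts from the form with a free carboxylate arm, not from the chelate. The end lies 9.2 kcal/mol below the start. The finish then faces an activation barrier of 14.5 kcal/mol for the way back. The complex is a cation with one charge, taken without a counterion. The other steps of the cycle were left out.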